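`CC[N+:4](=[CH2:9])[O-:5].FC(F)(F)[C:2]#[CH:7]>>CC[N:4]1[CH2:9][CH:7]=[C:2](C(F)(F)F)[O:5]1`

`C=CC[N+:4](=[CH2:9])[O-:5].FC(F)(F)[C:2]#[CH:7]>>C=CC[N:4]1[CH2:9][CH:7]=[C:2](C(F)(F)F)[O:5]1`

The pair shown is made of two reactions of a single class: from left to right as drawn, a 1,3-dipolar cycloaddition of a nitrone to an alkyne each time.

The single change between the two structures is the group on N4: the ethyl member carries an ethyl group there, the allyl member an allyl group. On the left-hand side of each reaction stand two molecules. One is the nitrone, in which N4 bears a positive formal charge, is double-bonded to the methylene carbon C9 and is singly bonded to O5, which bears a negative formal charge. The other is the alkyne common to both members: a triple bond joins the terminal carbon C7 to C2, and C2 bears the trifluoromethyl group. On the right-hand side stands one neutral molecule with a five-membered ring of N4, C9, C7, C2 and O5. In both members, the right-hand side has two bonds that the left-hand side lacks: C9-C7 forms, and O5-C2 forms. C9-N4 drops to a single bond, C7-C2 drops to a double bond, and the formal charges on N4 and O5 are gone. The varied group is bonded directly to N4, an atom whose bonds change: on the left-hand side it stands on the nitrone nitrogen, on the right-hand side on the ring nitrogen.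

Right-hand side less left-hand side, taken between the separate, relaxed molecules of the two sides: that is either member's reaction energy; the structures of reactants and products were optimised once, at B3LYP-D3(BJ)/def2-SVP, and both levels use them; neither the kind of energy nor the medium changes: each number is an electronic reaction energy in the gas phase; two reaction energies within 1.0 kcal/mol of each other are too close to call; otherwise the more negative one is named as the lower. At B3LYP/def2-SVP the reaction energy of the ethyl member is -48.1 kcal/mol and that of the allyl member -49.8 kcal/mol; the difference comes to 1.7 kcal/mol, and the lower value belongs to the allyl member. The reaction energies at B3LYP-D3(BJ)/def2-SVP are -54.2 kcal/mol (the ethyl member) and -55.2 kcal/mol (the allyl member): too close to call, the difference being 1.0 kcal/mol. Subtracting the ethyl member's reaction energy from the allyl member's gives the energy of a formal exchange: the allyl member's reaction forwards, the ethyl member's backwards. Between B3LYP/def2-SVP and B3LYP-D3(BJ)/def2-SVP the shifts in reaction energy are -6.1 kcal/mol for the ethyl member, -5.4 kcal/mol for the allyl member; with its sign, the difference is -1.7 kcal/mol before and -1.0 kcal/mol after the change, 0.7 kcal/mol apart. The count for this class covers 301 pairs built from 307 reactions: one reaction energy shifts by 6.6 kcal/mol and a pair's difference by 0.6 kcal/mol (median sizes); in eight pairs out of ten the difference changes by 1.3 kcal/mol at most; ranking is possible at B3LYP/def2-SVP for 211 pairs: at B3LYP-D3(BJ)/def2-SVP the ranking comes out the same in 178, opposite in none, too close to call in 33; this pair is part of that count. If the pair is a new one of this class, take the difference at B3LYP-D3(BJ)/def2-SVP to be its value at B3LYP/def2-SVP: within 1.3 kcal/mol of that value eight times out of ten; the lower member stays the lower in 178 of 211 pairs that can be ranked; for a single reaction energy the median shift is 6.6 kcal/mol, two times the difference's 0.6 kcal/mol or more; agreement between the two settings is counted; the accuracy of either level is a separate matter. Carried over unchanged, this pair's difference would be off by 0.7 kcal/mol, within the 1.3 kcal/mol allowed; at B3LYP/def2-SVP the lower reaction energy belongs to the allyl member; at B3LYP-D3(BJ)/def2-SVP the call is too close.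

How often such an estimate holds was counted on some computed cases of the class; for further cases it may hold less often.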